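I start with the bonds in `Fc1cc(F)cc(C[S@@H+:7][SiH2-:6])c1>>Fc1cc(F)cc(C[S:7][SiH3:6])c1`: Si6-H7 forms and S7-H7 breaks. That makes one bond made and one bond broken. I read the left side. S7 carries H7, a formal plus charge and a methylene group. Si6 carries two hydrogens and a formal minus charge. S7 and Si6 are bonded to each other. H7 therefore passes between two atoms that are joined on both sides of the arrow. The methylene group leads to a benzene ring with two fluorine atoms on it, and that ring is drawn alike on both sides. As drawn, from left to right, this step is a shift of a hydrogen from sulfur to silicon in the Lewis adduct of a silylene with a single thiol molecule, the second half of the insertion into the S-H bond, computed in the gas phase.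

I put down what is open. How high is the saddle point between these two ends? From where do I count that height? What happens to the count when the geometries stay and the level changes? Where does the step end?

Now I need a number, and I fix the terms: unless something else is named, an energy here is an electronic energy at ωB97M-V/def2-TZVP on geometries from B3LYP-D3(BJ)/def2-SVP in the gas phase and a barrier is counted from the reactant at its lowest located minimum. For this hydrogen shift the calculation has a barrier that comes to 19.0 kcal/mol above the reactant at its lowest located minimum, in electronic energy at ωB97M-V/def2-TZVP//B3LYP-D3(BJ)/def2-SVP in the gas phase.

Next, the starting point. The left side is one molecule, so there are no two partners to separate. The path still has a minimum of its own at the reactant end, and I treat that as a second zero. The same saddle point then carries a barrier that comes to 18.0 kcal/mol above the minimum at the reactant end of the path, in electronic energy at ωB97M-V/def2-TZVP//B3LYP-D3(BJ)/def2-SVP in the gas phase.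

Now I keep the geometries and turn to the other levels. The barrier in electronic energy above the reactant at its lowest located minimum in the gas phase, always with the saddle point and the minima on both sides as optimised at B3LYP-D3(BJ)/def2-SVP, comes to 15.5 kcal/mol at B3LYP-D3(BJ)/def2-SVP, 17.0 kcal/mol at B3LYP-D3(BJ)/def2-TZVP, 17.0 kcal/mol at ωB97X-D/6-311+G(d,p) and 19.0 kcal/mol at ωB97M-V/def2-TZVP. I go through the shifts one at a time. For this saddle point, with B3LYP-D3(BJ)/def2-SVP as the reference, B3LYP-D3(BJ)/def2-TZVP//B3LYP-D3(BJ)/def2-SVP gives a barrier, counted from the reactant at its lowest located minimum, that is 1.5 kcal/mol higher, in electronic energy in the gas phase. And for the same saddle point, with B3LYP-D3(BJ)/def2-SVP as the reference, ωB97X-D/6-311+G(d,p)//B3LYP-D3(BJ)/def2-SVP gives a barrier, counted from the reactant at its lowest located minimum, that is 1.5 kcal/mol higher, in electronic energy in the gas phase.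

Last, I read the right side, `Fc1cc(F)cc(C[S:7][SiH3:6])c1`. The former H7 now sits on Si6, which carries three hydrogens, and both formal charges are gone. S7 keeps its methylene group and its bond to Si6.

The step has a reaction energy that comes to -45.8 kcal/mol between the minima at the two ends of the path, in electronic energy at B3LYP-D3(BJ)/def2-SVP in the gas phase. It also has a reaction energy that comes to -47.2 kcal/mol between the minima at the two ends of the path, in electronic energy at ωB97M-V/def2-TZVP//B3LYP-D3(BJ)/def2-SVP in the gas phase.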